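`[H]/N=[C:1]1\[O:5][CH2:2][C@@H:8]1N`

Take the four bonds C8-C1, C2-O5, C8-C2 and O5-C1: these are the ones that have to change in this reaction: `[H]/N=[C:1]1\[O:5][CH2:2][C@@H:8]1N>>N[CH:8]=[CH2:2].N=[C:1]=[O:5]`. What changes in this step is this: a carbon-carbon bond breaks, a carbon-oxygen bond breaks, a carbon-carbon single bond becomes a double bond and a carbon-oxygen single bond becomes a double bond; the class of this step holds steps that start from one molecule, taken from two public data sets and computed anew, that share one pattern of such changes with it. For the class it counts which bonds change and which of them share an atom, nothing else in the molecule; no member has more than 9 non-hydrogen atoms.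

What are you looking at on the left? The reactant, `[H]/N=[C:1]1\[O:5][CH2:2][C@@H:8]1N`, is a single molecule with a four-membered ring of three carbons and one oxygen, running C1, O5, C2, C8. C1 carries an exocyclic double bond to a nitrogen that bears one hydrogen, and the drawing fixes the geometry of that imine. C2 is a methylene group. C8 bears one hydrogen and an amino group, and it is a stereocentre. Which ring bonds go? C8-C1 breaks and C2-O5 breaks, two bonds on opposite sides of the ring, and the ring is lost. At the saddle point the reacting atoms form a ring of four atoms. What do you get? Two molecules. C8-C2 rises to a double bond, which gives aminoethene, `[CH2:2]=[CH:8]N`, with the amino group on C8 and a methylene end at C2. O5-C1 rises to a double bond, which gives isocyanic acid, `N=[C:1]=[O:5]`, in which C1 bears two double bonds, one to O5 and one to the nitrogen.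

Geometries from B3LYP-D3(BJ)/def2-SVP; on them electronic energies in the gas phase, barriers from the minimum at the reactant end of the path. This step's barrier is 55.5 kcal/mol at M06-2X/def2-TZVP and 54.6 kcal/mol at ωB97M-V/def2-TZVP: it moves by -0.9 kcal/mol. Among the 99 steps of its class computed alike the median move is -0.9 kcal/mol; between -1.5 kcal/mol and +0.7 kcal/mol lie eight of ten: this step lies inside that span. The class's median move, -0.9 kcal/mol, is smaller than the allowance, so it is the allowance that counts; for a next step of this class computed alike, add the class's median to its barrier at M06-2X/def2-TZVP and allow 1.6 kcal/mol either way for the barrier at ωB97M-V/def2-TZVP: in the class itself that held for eight of ten or more of the steps. If nothing is added, this step's barrier at M06-2X/def2-TZVP is 0.9 kcal/mol off the one at ωB97M-V/def2-TZVP; adding the median gives 54.6 kcal/mol and leaves 0.0 kcal/mol: within the allowance. The 99 steps counted include this step.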